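The ring to start from is the one at the saddle point of `FC(F)(F)/[CH:3]=[CH:4]/[CH:1]=[CH2:2].CCC(=O)[C:6](C)=[CH2:7]>>CCC(=O)[C@@:6]1(C)[CH2:2][CH:1]=[CH:4][C@H:3](C(F)(F)F)[CH2:7]1`: six reacting atoms, running C1, C2, C6, C7, C3, C4 and back to C1. The step drawn here, read from left to right, is a Diels-Alder reaction.

Reading the drawing: the diene `FC(F)(F)/[CH:3]=[CH:4]/[CH:1]=[CH2:2]` has a methylene end at C2 and, at its other end, C3, which carries the trifluoromethyl group. The partner `CCC(=O)[C:6](C)=[CH2:7]` has its double bond between C6 and C7. C6 carries a methyl group and the propanoyl group, and C7 is a methylene end. Two bonds form: C2-C6 forms and C3-C7 forms. C1-C4 rises to a double bond. C2-C1 drops to a single bond, C4-C3 drops to a single bond, and C6-C7 drops to a single bond. In the product `CCC(=O)[C@@:6]1(C)[CH2:2][CH:1]=[CH:4][C@H:3](C(F)(F)F)[CH2:7]1`, C7 stands between C3 and C6, so one methylene separates the carbon with the trifluoromethyl group from the carbon with the propanoyl group.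

The saddle point and the minima on both sides were optimised at B3LYP-D3(BJ)/def2-SVP. The optimised saddle point is exo, with propanoyl as the reference group, and s-cis: the carbonyl oxygen lies on the same side of its bond to C6 as the double bond C6-C7. M06-2X/def2-TZVP and PBE0-D3(BJ)/def2-TZVP enter as single points on those geometries.

Open questions for these notes: how high is the barrier at each of the three levels, what reaction energy does each give, and how many kcal/mol separate each single-point barrier from the optimisation level's barrier?

One convention to fix before any energy: unless the sentence names something else, read every energy as electronic energy at B3LYP-D3(BJ)/def2-SVP in the gas phase and every barrier as measured from the separated molecules. The calculation starts from an 11.6 kcal/mol barrier in electronic energy above the separated molecules at B3LYP-D3(BJ)/def2-SVP in the gas phase. One single-point evaluation yields an 18.2 kcal/mol barrier in electronic energy above the separated molecules at M06-2X/def2-TZVP//B3LYP-D3(BJ)/def2-SVP in the gas phase. The other single-point evaluation yields a 13.9 kcal/mol barrier in electronic energy above the separated molecules at PBE0-D3(BJ)/def2-TZVP//B3LYP-D3(BJ)/def2-SVP in the gas phase.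

Now the far end of the step, the product against the two reactants. The optimisation level returns a reaction energy of -45.2 kcal/mol in electronic energy between the separate, relaxed molecules of the two sides at B3LYP-D3(BJ)/def2-SVP in the gas phase. The single points come to a reaction energy of -44.8 kcal/mol in electronic energy between the separate, relaxed molecules of the two sides at M06-2X/def2-TZVP//B3LYP-D3(BJ)/def2-SVP in the gas phase, and next a reaction energy of -48.2 kcal/mol in electronic energy between the separate, relaxed molecules of the two sides at PBE0-D3(BJ)/def2-TZVP//B3LYP-D3(BJ)/def2-SVP in the gas phase.

Back to the saddle point for the shifts, in the same order of levels. In electronic energy in the gas phase, the change from B3LYP-D3(BJ)/def2-SVP to M06-2X/def2-TZVP//B3LYP-D3(BJ)/def2-SVP raises the barrier, counted from the separated molecules, by 6.6 kcal/mol. For the remaining level, in electronic energy in the gas phase, the change from B3LYP-D3(BJ)/def2-SVP to PBE0-D3(BJ)/def2-TZVP//B3LYP-D3(BJ)/def2-SVP raises the barrier, counted from the separated molecules, by 2.3 kcal/mol.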